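As drawn in `CCOC(=O)[C:6]1=[CH:4][CH2:3][N:1]=[N:7][C@H:8]1C>>CCOC(=O)/[C:6]([CH:4]=[CH2:3])=[CH:8]\C.[N:1]#[N:7]`, C8 beside N7 carries a methyl group and one hydrogen and is a stereogenic centre, while C3 beside N1 is a methylene carbon with two hydrogens and no other group. The ethyl ester group sits on C6, the ring neighbour of C8, and C6 is joined by a double bond to C4, which bears one hydrogen and is bonded to C3. The reactant is a six-membered ring with two adjacent nitrogen atoms joined by a double bond. In the reaction, C3-N1 and C8-N7 break, the ring opens, and the two nitrogen atoms leave as dinitrogen, in which N1 and N7 share a triple bond. The organic product is an open-chain diene: C3-C4 rises to a double bond, C6-C8 rises to a double bond, and C4-C6 drops to a single bond. C3 is now a terminal methylene carbon, and C8 is a doubly bonded carbon with one hydrogen and the methyl group.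

A card (the numbers of one class's reactions, counted together) of this reaction's class rests on 48 reactions that we have computed ourselves; each is, as drawn, a retro-Diels-Alder loss of dinitrogen from a 3,6-dihydropyridazine to a diene; all of them start from a 3,6-dihydropyridazine with groups beside nitrogen and on the double bond; of each the card counts the path that forms the new stereogenic double bond in the (Z) form. All energies here are electronic, at ωB97M-V/def2-TZVP//B3LYP-D3(BJ)/def2-SVP in the gas phase, and a barrier is measured from the minimum at the reactant end of the path. The card's barriers: median 14.0 kcal/mol; eight in ten from 11.0 kcal/mol to 16.7 kcal/mol. On its own members, one left out at a time, the card's estimate errs by 2.1 kcal/mol on the mean and stays within two kcal/mol for 40% of them. Made without this reaction, the estimate is 14.0 kcal/mol. For this reaction the calculation gives a barrier of 10.7 kcal/mol. Held against the range that eight in ten of the card's barriers fill, this barrier lies under its lower end. The estimate stands 3.3 kcal/mol too high, which is larger than the 2.1 kcal/mol that the card errs by on the mean. The card tells the two breaking bonds by their length: in each of its reactions the shorter one and the longer one; at the saddle point, for the shorter breaking bond (C8-N7 here) eight of ten of the card's reactions have 1.71 Å to 1.84 Å, the card estimates 1.80 Å, and the calculation gives 1.79 Å; for the longer breaking bond (C3-N1 here) eight of ten of the card's reactions have 1.85 Å to 1.97 Å, the card estimates 1.88 Å, and the calculation gives 1.86 Å.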